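A: Start at the axis of this molecule: `[cH:12]1[c:5]([c:7](/[CH:8]=[N:10]/Nc2c(Cl)cncc2Cl)ccc1)-[c:4]1[c:11](ccc[cH:1]1)[CH3:3]`. What flanks the bond C4-C5?

B: Next to the axis, C11 bears a methyl group, C1 bears a hydrogen, C7 bears an alkene or imine carbon and C12 bears a hydrogen. Those are the only substituents on the two benzene rings, apart from the bond that joins them.

A: What lies beyond C8, and which motion do we follow?

B: C8 carries a double bond to N10, and the chain runs through a further nitrogen to a pyridine ring with a chlorine on each side of the attachment point. The motion is the passage of two joined aromatic rings through one plane. The chain itself stays attached at C7 throughout.

A: Where do the shapes and energies come from?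

B: Behind both energies and geometries stands the neural network potential OrbMol v2. We can read the three points from that single path.

A: Which atoms must pass each other?

B: Going through the plane brings C11 past C12 and C1 past C7.

A: How far do the rings turn along the way?

B: The angle between the two ring planes reads 5° at the saddle, against about 75° in the form it leaves and about 75° in the form it reaches. The torsion C11-C4-C5-C7 is 173° at the saddle.

A: With a methyl group on one edge and the imine carbon on the other, what would the contacts be at the crossing?

B: On the edge where C11 faces C12, the closest contact at the transition state is H3···H12 at 1.91 Å. On the edge where C1 faces C7, the closest contact at the saddle point is H1···H8 at 2.01 Å.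

A: Does the framework around the axis respond?

B: C4-C5 is 1.49 Å in the form it leaves, 1.51 Å at the transition state and 1.49 Å in the form it reaches. The angle C4-C5-C12 goes from 119° through 121° in the transition state to 119°.

A: Does the imine chain hold still while the rings pass?

B: C7-C8 turns as well on the way.

A: What stands behind those energies?

B: The potential mimics ωB97M-V/def2-TZVPD.

A: And how tall is the barrier?

B: Gas-phase electronic energy is meant, counted from the first minimum. The path crosses a saddle point 20.0 kcal/mol above the start. The path started from one starting conformer.

A: How do the two ends compare?

B: The end minus the start is 0.1 kcal/mol, too little to call one the lower.

A: What about the opposite passage?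

B: The passage with C11 facing C7 was not computed.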